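`[Cu:3]<-1(<-[CH:1](C(N2[C@H](c3c([nH]nc3-c3ccncc3)C)CCCC2)=O)=[CH2:4]1)([B:5]1OC(C(O1)(C)C)(C)C)<-[C:2]1N(C=CN1C(C)C)C(C)C`

On both sides of this step the piperidine amide remains on C1, the pinacol ester ring remains on B5, and the methyl pyrazole with its pyridine remains on the piperidine ring. The step reads: `[Cu:3]<-1(<-[CH:1](C(N2[C@H](c3c([nH]nc3-c3ccncc3)C)CCCC2)=O)=[CH2:4]1)([B:5]1OC(C(O1)(C)C)(C)C)<-[C:2]1N(C=CN1C(C)C)C(C)C>>[Cu:3]([C@H:1](C(N1CCCC[C@H]1c1c(-c2ccncc2)n[nH]c1C)=O)[CH2:4][B:5]1OC(C)(C)C(C)(C)O1)<-[C:2]1N(C=CN1C(C)C)C(C)C`. Arrows in the drawing mark atoms through which ligands lend electrons to the metal, and arrows from neighbouring carbons stand together for one side-on hold. At the start Cu3 bears a diisopropyl imidazolylidene carbene. Beside the carbene, Cu3 holds the boryl through B5 and the alkene side-on through C1 and C4. In the final form Cu3 is bonded to C1 and the carbene, and B5 is bonded to C4, now a methylene attached to C1. As drawn, the step is an insertion of an alkene into a copper-boron bond that leaves copper on the inner carbon. By the drawing, C4-B5 forms, and Cu3-B5 and Cu3-C4 break. Behind both energies and geometries stands the neural network potential OrbMol v2; OrbMol v2 imitates ωB97M-V/def2-TZVPD, and a small network taught at that level on like steps corrected both geometries and energies. All three points were treated with paired spins, as a singlet.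

The forecaster was given the structures, the type of step, the method and a remark on the start, but no number. The forecaster reasoned that the amide on C1 made the alkene electron-poor and a good acceptor of back-donation from copper, which it judged to have stretched the alkene bond already and brought C4 near the boron, with its empty orbital. It expected boron to go to C4, the unhindered and electrophilic end, while copper stayed on C1, where the amide stabilised the developing carbanion-like charge. It pictured a compact migration with an early saddle point, helped by strong donation from the carbene, and it placed the barrier below that of a plain alkene. It judged that the piperidine and isopropyl groups lay mostly away from the reacting core and that the remote pyrazole and pyridine mattered little. It reasoned that the new boron-carbon bond, the copper-carbon sigma bond and a restored, nearly linear metal outweighed the loss of the copper-boron bond and the alkene pi bond, and it expected a strongly downhill step. It also expected only a modest stretch of the copper-boron distance at the saddle point, since boron remained bridged between copper and C4.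

Gas-phase electronic energy is meant, measured from the first minimum. The step crosses a 1.8 kcal/mol barrier. The path was followed from one starting conformer. The guess for the barrier, 8.0 kcal/mol, turned out 6.2 kcal/mol too high. One barrier of the step, forward or back, lies near the error of the method. Counted from the start, the final form is 29.0 kcal/mol lower, and the profile carries a barrier of 30.8 kcal/mol for the way back. On end minus start the forecaster gave -28.0 kcal/mol, which is 1.0 kcal/mol too high.

What happens to Cu3-B5 on the way up? Cu3-B5 is 2.02 Å both in the starting form and at the top of the barrier. On Cu3-B5 at the saddle point the forecaster gave 2.15 Å, which is 0.13 Å too long. Cu3-C4 reads 1.97 Å at the top of the barrier, against 1.99 Å in the starting form and 2.88 Å in the final form. C1-C4 goes from 1.40 Å in the starting form to 1.46 Å at the top of the barrier and to 1.53 Å in the final form. Cu3-C1 is 2.07 Å in the starting form, 2.05 Å at the top of the barrier and 1.98 Å in the final form, and Cu3-C2 comes to 1.92 Å at the top of the barrier, against 1.96 Å in the starting form and 1.93 Å in the final form. C4-B5 is 1.56 Å in the final form. The saddle-point length of C4-B5 is left out, as the method fixes it less well. The drawing fixed the direction of addition, the calculation did not find it, and the direction that puts Cu3 on C4 is not covered here. No other reactive group of the molecule was tested.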